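Start with what is drawn. One partner is `[CH:9]#[N+:5][CH2-:1]`, three heavy atoms in a row: the methylene carbon C1 with a formal negative charge, the positively charged N5, and the terminal carbon C9 with one hydrogen. The other partner is `[CH2:3]=[C:8](CC)C(=O)OC`, an alkene whose end C3 is a plain methylene, while C8 carries both an ethyl group and a methyl ester. In the product `CC[C@@:8]1(C(=O)OC)[CH:9]=[N:5][CH2:1][CH2:3]1` two new bonds appear: C1-C3 forms and C9-C8 forms. C8-C3 drops to a single bond, and C9-N5 drops from a triple to a double bond. The product is a five-membered ring with a carbon-nitrogen double bond, and C8 ends up with four carbon neighbours. In the transition state, the ester carbonyl group is s-cis to the reacting C8-C3 double bond.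

How high should the climb be? The forecaster reasoned that this kind of dipole is among the most reactive ones and that the ester makes the alkene a good partner for it. It thought that both points argue for an easy approach. Against that, the forecaster judged that C9 would have to reach a carbon already carrying two groups, and that the unsubstituted dipole would bring no stabilising groups of its own. For the reaction energy the forecaster expected a strongly negative value, since two carbon-carbon single bonds would replace one alkene double bond and the weak bonding of the dipole. It reasoned that the new fully substituted carbon and the lost conjugation of the ester would trim the gain somewhat.

Now to the numbers, with the convention stated once: what follows is electronic energy at ωB97M-V/def2-TZVP on geometries from B3LYP-D3(BJ)/def2-SVP in the gas phase wherever nothing else is named, with each barrier counted from the separated molecules. For this approach the calculation finds a barrier in electronic energy above the separated molecules at ωB97M-V/def2-TZVP//B3LYP-D3(BJ)/def2-SVP in the gas phase that comes to 3.4 kcal/mol. The blind forecast of 7.0 kcal/mol for the barrier in electronic energy above the separated molecules at ωB97M-V/def2-TZVP//B3LYP-D3(BJ)/def2-SVP in the gas phase came out 3.6 kcal/mol too high. The whole step comes with a reaction energy of -75.0 kcal/mol in electronic energy between the separate, relaxed molecules of the two sides at ωB97M-V/def2-TZVP//B3LYP-D3(BJ)/def2-SVP in the gas phase. On that energy, the blind forecast of -60.0 kcal/mol for the reaction energy in electronic energy between the separate, relaxed molecules of the two sides at ωB97M-V/def2-TZVP//B3LYP-D3(BJ)/def2-SVP in the gas phase came out 15.0 kcal/mol too high.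

That barrier is one way of quoting this saddle point. The two partners also form a complex on the way in, and counting from there the same saddle point has a barrier in electronic energy above the complex of the two partners at ωB97M-V/def2-TZVP//B3LYP-D3(BJ)/def2-SVP in the gas phase that comes to 8.1 kcal/mol. At the level of the geometries, counted from the complex of the two partners the barrier in electronic energy at B3LYP-D3(BJ)/def2-SVP in the gas phase is 6.2 kcal/mol higher than counted from the separated molecules. One caution: in a basis of this size each partner borrows the other's basis functions once the two are close, which lowers the complex and the transition state by a few kcal/mol against the separated molecules (basis-set superposition).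

Next the method can be changed while the geometries stay fixed: keeping the structures of the saddle point and of the minima on both sides as B3LYP-D3(BJ)/def2-SVP gave them, the barrier in electronic energy above the separated molecules in the gas phase is 0.6 kcal/mol at B3LYP-D3(BJ)/def2-SVP, -0.8 kcal/mol at B3LYP-D3(BJ)/6-31G(d), 2.3 kcal/mol at M06-2X/6-311+G(d,p), 3.8 kcal/mol at M06-2X/def2-TZVP and 3.4 kcal/mol at ωB97M-V/def2-TZVP. Put as a difference for one of them, set against B3LYP-D3(BJ)/def2-SVP, M06-2X/def2-TZVP//B3LYP-D3(BJ)/def2-SVP raises the barrier, counted from the separated molecules, by 3.3 kcal/mol, both in electronic energy in the gas phase.

Last comes the medium. For the polar solvent, going from the gas phase to the SMD (solvation model based on density) continuum model of acetonitrile at B3LYP-D3(BJ)/def2-SVP, in electronic energy, moves the barrier, counted from the separated molecules, by 0.4 kcal/mol, which counts as about the same. For the other one, going from the gas phase to the SMD (solvation model based on density) continuum model of toluene at B3LYP-D3(BJ)/def2-SVP, in electronic energy, moves the barrier, counted from the separated molecules, by 0.1 kcal/mol, which counts as about the same.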